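Reading the drawing first: `CO[C:3]([CH:8]=[CH2:6])=[CH2:7].O=C1C=CC(=O)[CH:2]=[C:9]1Cl>>CO[C:3]1=[CH:8][CH2:6][C@:9]2(Cl)C(=O)C=CC(=O)[C@@H:2]2[CH2:7]1`. A methoxy group sits on C3 of `[CH2:6]=[CH:8][C:3](=[CH2:7])OC`. C3 is bonded to the methylene end C7 and to C8, and C8 is bonded to the methylene end C6. In `O=C1C=CC(=O)[C:9](Cl)=[CH:2]1` chlorine sits on C9 and a hydrogen on C2, and C9 and C2 are each bonded to a carbonyl carbon of the six-membered ring. Two bonds form, C6-C9 and C7-C2. C8-C3 rises to a double bond, and C9-C2, C6-C8 and C3-C7 each drop to a single bond.

As drawn, from left to right, this step is a Diels-Alder reaction.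

The forecaster reasoned that the methoxy group would make the diene electron-rich. It reasoned that the carbonyl groups and the chlorine would make the dienophile electron-poor. It expected this pairing to bring the barrier down. It also thought that the new quaternary carbon bearing chlorine would push the barrier up, and that the lost conjugation in the ring would do the same. The forecaster expected two pi bonds traded for two sigma bonds to release energy. It thought that the broken cross-conjugation of the ring and the new quaternary centre would take some of that back.

Convention from here on: unless something else is named, barriers are counted from the separated molecules and given in electronic energy, in the gas phase, at ωB97M-V/def2-TZVP//B3LYP-D3(BJ)/def2-SVP. The calculation lands on a barrier of 13.5 kcal/mol at ωB97M-V/def2-TZVP//B3LYP-D3(BJ)/def2-SVP in the gas phase, in electronic energy, above the separated molecules. The blind forecast of 12.0 kcal/mol for the barrier in electronic energy above the separated molecules at ωB97M-V/def2-TZVP//B3LYP-D3(BJ)/def2-SVP in the gas phase turned out 1.5 kcal/mol too low, which counts as a hit.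

Now the same saddle point in other kinds of energy. Zero-point energy comes in with a barrier of 15.0 kcal/mol at ωB97M-V/def2-TZVP//B3LYP-D3(BJ)/def2-SVP in the gas phase, in electronic energy with zero-point energy, above the separated molecules. Enthalpy gives a barrier of 14.5 kcal/mol at ωB97M-V/def2-TZVP//B3LYP-D3(BJ)/def2-SVP in the gas phase, in enthalpy, above the separated molecules. Free energy opens with a barrier of 28.8 kcal/mol at ωB97M-V/def2-TZVP//B3LYP-D3(BJ)/def2-SVP in the gas phase, in free energy (harmonic, 1 atm), above the separated molecules. The treatment of the low modes brings a barrier of 29.3 kcal/mol at ωB97M-V/def2-TZVP//B3LYP-D3(BJ)/def2-SVP in the gas phase, in free energy (low modes after Grimme, 1 atm), above the separated molecules. For dissolved molecules, the standard state of a free energy fixes every species at unit molar concentration. On that footing the harmonic treatment gives a barrier of 26.9 kcal/mol at ωB97M-V/def2-TZVP//B3LYP-D3(BJ)/def2-SVP in the gas phase, in free energy (harmonic, 1 M), above the separated molecules. The low-mode version gives a barrier of 27.4 kcal/mol at ωB97M-V/def2-TZVP//B3LYP-D3(BJ)/def2-SVP in the gas phase, in free energy (low modes after Grimme, 1 M), above the separated molecules.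

Back to electronic energy, now across levels. One set of structures, the saddle point and the minima on both sides as optimised at B3LYP-D3(BJ)/def2-SVP, gives a barrier in electronic energy above the separated molecules in the gas phase of 5.1 kcal/mol at B3LYP-D3(BJ)/def2-SVP, 9.8 kcal/mol at B3LYP-D3(BJ)/def2-TZVP, 2.8 kcal/mol at PBE0-D3(BJ)/def2-SVP and 13.5 kcal/mol at ωB97M-V/def2-TZVP. First the change of basis: set against B3LYP-D3(BJ)/def2-SVP, B3LYP-D3(BJ)/def2-TZVP//B3LYP-D3(BJ)/def2-SVP raises the barrier, counted from the separated molecules, by 4.7 kcal/mol; both barriers are in electronic energy in the gas phase. Then the change of functional: set against B3LYP-D3(BJ)/def2-SVP, PBE0-D3(BJ)/def2-SVP//B3LYP-D3(BJ)/def2-SVP lowers the barrier, counted from the separated molecules, by 2.3 kcal/mol; both barriers are in electronic energy in the gas phase.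

Last, where the step leads. The path ends in a -35.0 kcal/mol reaction energy at ωB97M-V/def2-TZVP//B3LYP-D3(BJ)/def2-SVP in the gas phase, in electronic energy, between the minima at the two ends of the path. The geometry's own level gives a -30.5 kcal/mol reaction energy at B3LYP-D3(BJ)/def2-SVP in the gas phase, in electronic energy, between the minima at the two ends of the path. The free molecules give a -46.1 kcal/mol reaction energy at ωB97M-V/def2-TZVP//B3LYP-D3(BJ)/def2-SVP in the gas phase, in electronic energy, between the separate, relaxed molecules of the two sides. The blind forecast of -35.0 kcal/mol for the reaction energy in electronic energy between the separate, relaxed molecules of the two sides at ωB97M-V/def2-TZVP//B3LYP-D3(BJ)/def2-SVP in the gas phase turned out 11.1 kcal/mol too high.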